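In `O=Cc1cn[c:7]([N:1]=[N+:4]=[N-:6])[n:9]c1>>O=Cc1cn[c:7]2[n:1][n:4][n:6][n:9]2c1` the bond to be made is N9-N6, and no bond has to be broken. As drawn, from left to right, this step is an azide-tetrazole ring closure. The reactant `[N-:6]=[N+:4]=[N:1][c:7]1ncc(C=O)c[n:9]1` is built on a six-membered ring of four carbons and two nitrogens. C7, the ring carbon between N9 and the other ring nitrogen, carries the azide chain of N1, N4 and N6. N1 is bonded to C7, N4 stands in the middle of the chain with a formal positive charge, and N6 stands at its end with a formal negative charge. An aldehyde group sits on the ring carbon across from C7. Along the path through C7, N1 and N4, the atoms N9 and N6 are four bonds apart. The product `O=Cc1cn[c:7]2[n:1][n:4][n:6][n:9]2c1` has a five-membered ring of C7, N1, N4, N6 and N9, and the atoms C7 and N9 belong to both of its rings. N9 is now bonded to three ring atoms. The product is drawn with no formal charges, and C7-N1 gains double-bond character. The zero of every barrier is the reactant at its lowest located minimum; the barriers told here are electronic energies, all at B3LYP-D3(BJ)/def2-SVP; a solvent model enters by single points alone, on the geometries optimised in the gas phase. In the gas phase this step's barrier is 25.0 kcal/mol; in a conductor-like polarizable continuum model of toluene it is 24.1 kcal/mol; that makes a shift of -0.9 kcal/mol. Looking at all 414 counted steps of this class, the median of the shifts is -0.6 kcal/mol, and -0.9 kcal/mol to -0.2 kcal/mol is the span of eight in ten; this step is one of the counted; it lies at the lower edge of that span. Should a further step of the class come up, the barrier in the conductor-like model of toluene is estimated as the one in the gas phase less 0.6 kcal/mol; that estimate has a margin of 0.4 kcal/mol (so far does the span reach from its median); no error of a continuum model is in that margin, only the spread of the shift; the margin of this class is larger than half of its median shift (0.4 kcal/mol against 0.6 kcal/mol): in eight of ten counted steps the barrier shifts the same way, by -0.9 kcal/mol at one end and -0.2 kcal/mol at the other. This step's barrier by the rule is 25.0 kcal/mol less 0.6 kcal/mol, which is 24.4 kcal/mol, beside 24.1 kcal/mol computed in the conductor-like model of toluene; the gap, 0.3 kcal/mol, lies inside the margin; the barrier in the gas phase, left as it is, lies 0.9 kcal/mol from the value computed in the conductor-like model of toluene.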